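`C=CC[N+:7](=[CH2:4])[O-:5].C[C:1]#[CH:3]>>C=CC[N:7]1[CH2:4][C:1](C)=[CH:3][O:5]1`

`C=CC[N+:7](=[CH2:4])[O-:5].CC(C)[C:1]#[CH:3]>>C=CC[N:7]1[CH2:4][C:1](C(C)C)=[CH:3][O:5]1`

The two reactions shown share their class: either one, taken from left to right as drawn, is a 1,3-dipolar cycloaddition of a nitrone to an alkyne.

The methyl member and the isopropyl member start from the same nitrone, in which N7 carries an allyl group and a positive formal charge, a double bond to the methylene carbon C4, and a single bond to O5, which carries a negative formal charge. The other molecule on each left-hand side is a terminal alkyne with a triple bond between C1 and C3, and C3 bears the hydrogen. On each right-hand side stands one neutral molecule with a five-membered ring, running from N7 through C4, C1, C3 and O5 back to N7. Two bonds form in both reactions: C4-C1 and O5-C3 are new. C4-N7 drops to a single bond, C1-C3 is a double bond on the right-hand side, and the formal charges on N7 and O5 are gone. The one group that is changed is a methyl group in the methyl member and an isopropyl group in the isopropyl member. That group sits directly on C1, an atom whose bonds change: on the left-hand side an alkyne carbon, on the right-hand side a ring carbon.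

Only the medium changes; the reaction energies stay electronic and at B3LYP-D3(BJ)/def2-SVP; a reaction energy is, for both members, the difference between the separate, relaxed molecules of the two sides, left-hand side subtracted from right-hand side; the same structures, those optimised in the gas phase, are used in both media; two reaction energies within 1.0 kcal/mol of each other are too close to call; otherwise the more negative one is named as the lower. For the reaction energy in the gas phase the calculation returns -49.0 kcal/mol for the methyl member and -50.1 kcal/mol for the isopropyl member, so that the isopropyl member lies 1.1 kcal/mol lower. The reaction energies in a conductor-like polarizable continuum model of toluene are -46.2 kcal/mol (the methyl member) and -47.4 kcal/mol (the isopropyl member), so that the isopropyl member lies 1.2 kcal/mol lower. The difference, the isopropyl member's reaction energy less the methyl member's, is what a formal exchange would cost or give: the isopropyl member's reaction forwards together with the methyl member's backwards. The step from the gas phase to the conductor-like model of toluene changes the reaction energy of the methyl member by +2.8 kcal/mol and that of the isopropyl member by +2.7 kcal/mol; the difference between the two changes by 0.1 kcal/mol, from -1.1 kcal/mol to -1.2 kcal/mol. From 307 reactions of this class 301 pairs were formed and counted: a reaction energy shifts by 2.9 kcal/mol in the median, a difference by 0.2 kcal/mol (sizes only); eight in ten differences change by 0.5 kcal/mol at most; ranking is possible in the gas phase for 193 pairs: in the conductor-like model of toluene the ranking comes out the same in 183, opposite in none, too close to call in 10; this pair was itself counted. Given a further pair from this class, carry the difference in the gas phase over unchanged; eight times out of ten the difference in the conductor-like model of toluene lies within 0.5 kcal/mol of that; the ranking is kept in 183 of 193 ranked pairs; for a single reaction energy the median shift is 2.9 kcal/mol, two times the difference's 0.2 kcal/mol or more; the accuracy of the continuum model is not what these counts test. In this pair the difference changes by 0.1 kcal/mol, within the rule's 0.5 kcal/mol; in the gas phase as in the conductor-like model of toluene, the lower reaction energy belongs to the isopropyl member.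

How often such an estimate holds was counted on some computed cases of the class; for further cases it may hold less often.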